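`C[C:2](=O)[O:3]/[CH:4]=[N:5]/C1CCCC1`

Take N5-C2, the bond you have to make, and O3-C2, the bond you have to break, in `C[C:2](=O)[O:3]/[CH:4]=[N:5]/C1CCCC1>>C[C:2](=O)[N:5](C1CCCC1)[CH:4]=[O:3]`. As drawn, from left to right, this step is a Mumm rearrangement. What is the molecule on the left? In `C[C:2](=O)[O:3]/[CH:4]=[N:5]/C1CCCC1` an acetyl group stands on O3, and O3 is singly bonded to C4, which in turn is double-bonded to N5. Is there any bond between N5 and C2 on this side? There is none: N5 and C2 are linked only through O3 and C4. And the molecule on the right? In `C[C:2](=O)[N:5](C1CCCC1)[CH:4]=[O:3]` you find one nitrogen carrying two carbonyl groups, an imide, with N5 bonded to the acetyl carbon C2 and to C4, the carbon of a formyl group. What happens at C4? C4-O3 rises to a double bond, and C4-N5 drops to a single bond. Where does that leave O3? It has lost C2 and is now the formyl oxygen. What sits at the reacting atoms? C2 carries a methyl group and a carbonyl oxygen, C4 carries one hydrogen, and N5 carries a cyclopentyl ring. The class is one in which one molecule becomes another; a reaction energy here is the product side's energy less the reactant side's, taken between the reactant and the product, each at its lowest located minimum; a single level serves throughout, B3LYP-D3(BJ)/def2-SVP in the gas phase, for geometries and harmonic frequencies too. In electronic energy the reaction energy is -17.1 kcal/mol, with zero-point energy -15.8 kcal/mol: this step's correction comes to +1.3 kcal/mol. The correction is a change in zero-point energy, the energy that every vibration keeps even at absolute zero: no molecule is gained or lost here, so the correction reflects stiffer or softer vibrations, not more or fewer of them. Whatever the class, over 14,077 computed steps in which one molecule becomes another, the largest with 26 non-hydrogen atoms, the corrections have their median at 0.0 kcal/mol; -0.9 kcal/mol to +1.8 kcal/mol holds four in five; a step of an unknown class can go by its electronic reaction energy alone, give or take 1.8 kcal/mol. The 147 steps counted for this class have their median correction at +0.9 kcal/mol, and four in five of the corrections lie between +0.4 kcal/mol and +1.1 kcal/mol; the step told here stands over that range. With the class known, add 0.9 kcal/mol to a further step's electronic reaction energy to get the one with zero-point energy, with a margin of 0.5 kcal/mol, that range's farthest reach from its median; neither margin says how accurate a reaction energy is at this level: each measures the spread of the correction. This step by the coarser rule: -17.1 kcal/mol unchanged, against -15.8 kcal/mol from the calculation, a gap of 1.3 kcal/mol, inside that rule's margin of 1.8 kcal/mol. The class's rule yields -17.1 kcal/mol plus 0.9 kcal/mol, that is -16.2 kcal/mol, and leaves 0.4 kcal/mol to the computed -15.8 kcal/mol: inside the class's margin of 0.5 kcal/mol; the nearer estimate is the class's; a step beyond the end of the class's range that lies nearer the median can still lie inside the class's margin, which is that range's longer side.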